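`Cl[C:8]#[N+:9][N-:2]c1ccccc1.CC(=O)O[CH:5]=[CH2:1]`

Read the two structures before anything else. In the first molecule C8 carries a chlorine, N2 carries a phenyl group, and N9 stands between them with the formal positive charge, while N2 bears the negative one. In the second molecule C5 carries the acetate oxygen and C1 is a bare methylene end. Here is the step as drawn: `Cl[C:8]#[N+:9][N-:2]c1ccccc1.CC(=O)O[CH:5]=[CH2:1]>>CC(=O)O[C@@H:5]1[C:8](Cl)=[N:9][N:2](c2ccccc2)[CH2:1]1`. As drawn, from left to right, this step is a 1,3-dipolar cycloaddition of a nitrile imine to an alkene. Which bonds must form? C8-C5 forms and N2-C1 forms, C5-C1 drops to a single bond, and C8-N9 drops from a triple to a double bond. The product holds a five-membered ring.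

What should you expect from these structures alone? The forecaster reasoned that this dipole should be reactive toward a plain alkene. The forecaster thought that N2 should be a strong nucleophilic end and that the chlorine should make C8 more electrophilic. The acetate oxygen was thought to release electrons into the alkene. The phenyl group on N2 should temper the reactivity of the dipole. The forecaster argued that the two partners should be matched in polarity and that this match should bring the barrier down slightly. And the reaction itself? The forecaster reasoned that the step should run strongly downhill. Pi bonds would be traded for sigma bonds, and the high-energy dipole would be consumed.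

Now for the climb. The setting, unless another is named: electronic energy, ωB97M-V/def2-TZVP//B3LYP-D3(BJ)/def2-SVP, the gas phase, with a barrier measured from the separated molecules. The calculation finds a barrier of 4.2 kcal/mol at ωB97M-V/def2-TZVP//B3LYP-D3(BJ)/def2-SVP in the gas phase, in electronic energy, above the separated molecules. The blind forecast of 9.5 kcal/mol for the barrier in electronic energy above the separated molecules at ωB97M-V/def2-TZVP//B3LYP-D3(BJ)/def2-SVP in the gas phase proved 5.3 kcal/mol too high.

But which kind of energy do you mean? Zero-point energy is the vibrational energy that a molecule keeps even in its lowest vibrational state. Add it and you have a barrier of 4.9 kcal/mol at ωB97M-V/def2-TZVP//B3LYP-D3(BJ)/def2-SVP in the gas phase, in electronic energy with zero-point energy, above the separated molecules. Enthalpy comes next, with a barrier of 4.6 kcal/mol at ωB97M-V/def2-TZVP//B3LYP-D3(BJ)/def2-SVP in the gas phase, in enthalpy, above the separated molecules. What about free energy? The harmonic treatment brings you to a barrier of 17.2 kcal/mol at ωB97M-V/def2-TZVP//B3LYP-D3(BJ)/def2-SVP in the gas phase, in free energy (harmonic, 1 atm), above the separated molecules. Grimme's treatment of the low modes gives a barrier of 18.7 kcal/mol at ωB97M-V/def2-TZVP//B3LYP-D3(BJ)/def2-SVP in the gas phase, in free energy (low modes after Grimme, 1 atm), above the separated molecules. Change the standard state and you arrive at a barrier of 15.3 kcal/mol at ωB97M-V/def2-TZVP//B3LYP-D3(BJ)/def2-SVP in the gas phase, in free energy (harmonic, 1 M), above the separated molecules, or, with the low modes after Grimme, at a barrier of 16.8 kcal/mol at ωB97M-V/def2-TZVP//B3LYP-D3(BJ)/def2-SVP in the gas phase, in free energy (low modes after Grimme, 1 M), above the separated molecules.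

From where do you count? Every barrier so far starts from the separated molecules. The two partners also form a complex at the reactant end of the path. Start there and you have a barrier of 9.2 kcal/mol at ωB97M-V/def2-TZVP//B3LYP-D3(BJ)/def2-SVP in the gas phase, in electronic energy, above the complex of the two partners. In free energy, the same start gives a barrier of 12.0 kcal/mol at ωB97M-V/def2-TZVP//B3LYP-D3(BJ)/def2-SVP in the gas phase, in free energy (harmonic, 1 M), above the complex of the two partners. Counted from the complex of the two partners the barrier in electronic energy at B3LYP-D3(BJ)/def2-SVP in the gas phase is 6.7 kcal/mol higher than counted from the separated molecules. The depth of the complex is no sharp number here: in a double-zeta basis close partners borrow each other's basis functions, and that lowers both the complex and the transition state by a few kcal/mol against the separated molecules.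

Where does the step lead? The path has a reaction energy of -69.0 kcal/mol at ωB97M-V/def2-TZVP//B3LYP-D3(BJ)/def2-SVP in the gas phase, in electronic energy, between the minima at the two ends of the path. The step also has a reaction energy of -62.2 kcal/mol at B3LYP-D3(BJ)/def2-SVP in the gas phase, in electronic energy, between the minima at the two ends of the path. The two sides show a reaction energy of -74.1 kcal/mol at ωB97M-V/def2-TZVP//B3LYP-D3(BJ)/def2-SVP in the gas phase, in electronic energy, between the separate, relaxed molecules of the two sides. The blind forecast of -52.0 kcal/mol for the reaction energy in electronic energy between the separate, relaxed molecules of the two sides at ωB97M-V/def2-TZVP//B3LYP-D3(BJ)/def2-SVP in the gas phase proved 22.1 kcal/mol too high.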